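In `C/C(C1OCCO1)=[C:3]1\[CH2:9][C:7](=O)[O:1]1>>CC(C1OCCO1)=[C:3]=[CH2:9].O=[C:7]=[O:1]`, C3 carries a double bond to an exocyclic carbon, and that carbon bears a methyl group and a dioxolane ring, attached through the ring carbon between its two oxygens. As drawn, from left to right, this step is a loss of carbon dioxide from a 4-alkylidene beta-lactone to an allene. The reactant `C/C(=[C:3]1\[CH2:9][C:7](=O)[O:1]1)C1OCCO1` holds C3 in a four-membered ring with C9, C7 and O1. Within that ring, C3 is bonded to the methylene carbon C9 and to the ring oxygen O1, while the carbonyl carbon C7 joins C9 to O1 and bears an exocyclic oxygen through a double bond. The ring bonds C9-C7 and O1-C3 break, and the ring comes apart into two molecules. In the allene, C9-C3 rises to a double bond: C3 now bears two double bonds, one to the carbon with the methyl group and the dioxolane ring and one to C9, a methylene end. In carbon dioxide, C7-O1 rises to a double bond, and C7 bears two doubly bonded oxygens. Electronic energies in the gas phase, barriers from the reactant at its lowest located minimum; both levels on geometries from B3LYP-D3(BJ)/def2-SVP. This step's barrier is 47.8 kcal/mol at B3LYP-D3(BJ)/def2-SVP and 53.0 kcal/mol at ωB97M-V/def2-TZVP: it moves by +5.2 kcal/mol. For that change the class's median is +3.9 kcal/mol over 62 steps computed alike; eight of ten lie between +3.3 kcal/mol and +4.5 kcal/mol; this step lies over the upper end of that span. For a next step of this class computed alike, add the class's median to its barrier at B3LYP-D3(BJ)/def2-SVP and allow 0.6 kcal/mol either way for the barrier at ωB97M-V/def2-TZVP: for eight of ten or more of the counted steps the allowance was enough. Before anything is added, this step's two barriers stand 5.2 kcal/mol apart; the sum comes to 51.7 kcal/mol with the median, 1.3 kcal/mol away: outside the allowance. The 62 steps counted include this step.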